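`C=[C:6]([C:7](C)=O)/[CH:9]=[CH:1]\C`

Student: How high is the barrier for moving the acetyl group from C6 to C1 in this dienone, and how close did a forecast from the structures alone come?

Let us begin with what the forecaster could see. It had the reactant `C=[C:6]([C:7](C)=O)/[CH:9]=[CH:1]\C`, the product `C=[C:6]=[CH:9][C@H:1](C)[C:7](C)=O`, the list of bonds that change, and the method. It had no number of any kind. Read the drawings yourself. In the reactant the acetyl carbon C7 is bonded to C6, and C6 is joined by a single bond to C9, which is doubly bonded to C1. In the product C7 is bonded to C1, which also bears a methyl group and a hydrogen. Between the two drawings C7-C1 forms and C7-C6 breaks. C6-C9 rises to a double bond, and C9-C1 drops to a single bond. The four reacting atoms C7, C6, C9 and C1 make up a ring of four at the transition state.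

Now the forecast. The forecaster reasoned that the reactant profits from conjugation of the carbonyl group with the diene. It reasoned that the product trades this for a cumulated pair of double bonds and a ketone standing alone, so the product should lie above the reactant. The forecaster argued that a four-centre arrangement would be costly, with the acyl carbon partly bonded to two carbons at once. It thought that a lone pair on the carbonyl oxygen could ease the shift somewhat. From these points it guessed its barrier. The forecaster inferred that the transition state should look like the product, since the product was expected to be the upper side. For the two partial bonds it expected lengths close to each other, with the breaking bond the shorter one, since the acyl carbon would still lean on its old partner.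

Then the calculation, geometry before energy. The saddle point shows 2.04 Å for C7-C1 and 2.00 Å for C7-C6 at the transition state. A word on definitions: charges are IAO charges and bond orders are Wiberg bond orders in the IAO basis, at B3LYP-D3(BJ)/def2-SVP on the data set's geometries. With that, the calculation gives C7-C1 with a bond order of 0.43 at the transition state and C7-C6 with a bond order of 0.41. In the carbon chain it gives C6-C9 with a bond order of 1.34 and C9-C1 with a bond order of 1.25. On how far each has changed: C7-C1 has made 45% of its change in bond order, and C7-C6 has made 58% of its change in bond order. As a single figure, on average the two forming and breaking bonds stand at 51% of their change in bond order.

Now we need energies, and a convention for them: unless something else is named, an energy here is an electronic energy at B3LYP-D3/TZVP in the gas phase, and a barrier is counted from the reactant as the data set optimised it on its own. The saddle point and the energies, at B3LYP-D3/TZVP, come from the RGD1 data set, which assigned the saddle point to this reaction with a trained classifier and reports no path followed from it at a DFT level; ours, on the data set's geometries, are the bond orders and charges, at B3LYP-D3(BJ)/def2-SVP. For your question the calculation gives a 75.0 kcal/mol barrier in electronic energy at B3LYP-D3/TZVP in the gas phase (above the reactant as the data set optimised it on its own). Between the two sides it gives a reaction energy in electronic energy at B3LYP-D3/TZVP in the gas phase (between the molecules of the two sides, each as the data set optimised it on its own) that comes to 10.0 kcal/mol. For the way back it gives a 65.0 kcal/mol reverse barrier in electronic energy at B3LYP-D3/TZVP in the gas phase (above the product as the data set optimised it on its own).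

That leaves the verdicts, item by item. On the barrier: the blind forecast of 38.0 kcal/mol for the barrier in electronic energy at B3LYP-D3/TZVP in the gas phase (above the reactant as the data set optimised it on its own) lies 37.0 kcal/mol under the calculated value. On the forming bond: the blind forecast of 2.15 Å for C7-C1 at the transition state is 0.11 Å longer than the calculated value and counts as a hit. On the breaking bond: the forecast of 2.05 Å for C7-C6 is 0.05 Å longer than the calculated value and counts as a hit. On the position of the saddle point: the blind forecast that the transition state would be late does not hold: this is a central transition state.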